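Step to study, with labels on the atoms that react: `N#CC[C:1]1=[CH:9][C:2](=O)[C@@H:3]1Cl>>N#CC/[C:1]([CH:9]=[C:2]=O)=[CH:3]\Cl`.

C2-C3 breaks, and that is the one sigma bond lost; no pair of atoms gains a bond it lacked in the reactant. The other three changes are in bonds that already exist: C2-C9 rises to a double bond, C1-C3 rises to a double bond, and C9-C1 drops to a single bond.

Reading the reactant: a four-membered ring of C1, C9, C2 and C3, so a cyclobutenone. C1 carries the cyanomethyl group and is double-bonded to C9, which carries one hydrogen. C2 is the carbonyl carbon, with its oxygen outside the ring. C3 is the saturated ring atom: it holds chlorine and a hydrogen, it is the stereocentre, and it is bonded to both C1 and C2.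

Cutting C2-C3 leaves C3 attached to C1 alone among the ring atoms, and C2 attached to C9 alone. So the ring is gone and the chain reads C3, C1, C9, C2. Two curved arrows cover the bookkeeping: the pair of C2-C3 goes into C1-C3, and the pi pair of C9-C1 goes into C2-C9. The oxygen stays on C2, which now has two double bonds, one to C9 and one to oxygen. That is the ketene unit, and the product is a vinylketene. C3 is now a vinylic carbon bearing chlorine and hydrogen, and the stereocentre is gone. The stereo marks of the product put the chlorine cis to the cyanomethyl group across C1-C3. The cyano group hangs on the methylene attached to C1 and has no part in the bond changes as drawn. No atom joins or leaves: one molecule in, one isomer out.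

So what does it cost to cut open this ring?

Energies are electronic, at B3LYP-D3(BJ)/def2-SVP; the barrier is counted from the minimum at the reactant end of the path; each number in a solvent rests on single points at the gas-phase geometries and is set against the gas phase; 0.5 kcal/mol or less counts as about the same.

The calculation gives this opening a barrier of 23.8 kcal/mol in the gas phase.

For acetonitrile, the conductor-like model raises the barrier by 1.3 kcal/mol; SMD raises it by 2.0 kcal/mol.

For toluene, the conductor-like model raises the barrier by 0.7 kcal/mol; SMD raises it by 1.5 kcal/mol.

In the conductor-like model the barrier comes out 0.6 kcal/mol higher in acetonitrile than in toluene.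

By charge is meant the IAO charge.

The labelled atoms are C1, C2, C3 and C9, the ring atoms as drawn, where C2-C3 breaks, C2-C9 and C1-C3 rise to double bonds, and C9-C1 drops to a single bond.

Signs aside, the labelled atoms bear 0.20 e more charge at the transition state than at the reactant end of the path.

Take 100 steps computed alike whose labelled atoms bear over 0.10 e more charge, signs aside, at the transition state: acetonitrile in the conductor-like model lowers the barrier in 64 of them, leaves it about the same in 20 and raises it in 16; this step is among the 16 with the higher barrier; in SMD acetonitrile raises this step's barrier.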